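Bonds to make and bonds to give up in `O=[N+]([O-])c1cccc([C:5]#[N+:3][S-:9])c1.CS[CH:2]=[CH2:4]>>CS[C@H:2]1[C:5](c2cccc([N+](=O)[O-])c2)=[N:3][S:9][CH2:4]1`: C5-C2 and S9-C4 are the new ones, C5-N3 goes from triple to double as drawn, and C2-C4 drops to a single bond. Two bonds form, and that is all the new connectivity there is. C5 and N3 stay bonded, and so do C2 and C4. No hydrogen changes place: C2 keeps one and C4 keeps two.

Left side, atom by atom. One reactant is a nitrile sulfide: C5 is the nitrile carbon, triple-bonded to N3, and N3 carries S9 at the end of the chain. It is drawn with a formal plus on N3 and a formal minus on S9. C5 also carries an aryl ring, and that ring has a nitro group meta to C5. The other reactant is methyl vinyl sulfide: C2 is the vinyl carbon bearing the sulfur of the methylthio group, and C4 is the methylene end, double-bonded to C2.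

Now join the ends. The chain C5, N3, S9 has C5 and S9 as its termini, and the vinyl unit has C2 and C4. C5 meets C2 and S9 meets C4, in the same step, so the two reactants become one ring.

The product carries a five-membered ring holding one sulfur, one nitrogen and three carbons. Going round it from S9: N3, then C5, then C2, then C4, and back to S9. The nitrogen-sulfur bond is single on both sides of the arrow. C5 keeps its aryl ring and is now a ring carbon double-bonded to N3. C2 bears the methylthio group and its hydrogen, is bonded to C5 and C4, and is a stereocentre in the drawing. C4 is a ring methylene between C2 and S9. So the product has two sulfurs: S9 in the ring, and the methylthio sulfur outside it on C2.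

No structure was relaxed in a solvent: each number there rests on single points at the gas-phase geometries and is set against the gas phase; energies are electronic, at B3LYP-D3(BJ)/def2-SVP, the barrier counted from the complex of the two partners; 0.5 kcal/mol or less counts as about the same. For this step the calculation finds a barrier of 14.9 kcal/mol in the gas phase. In the conductor-like model acetonitrile raises the barrier by 1.3 kcal/mol and toluene raises it by 0.7 kcal/mol. In SMD acetonitrile raises the barrier by 1.4 kcal/mol and toluene raises it by 1.0 kcal/mol. For each solvent the two continuum models, the conductor-like one and SMD, give barriers within 0.5 kcal/mol of each other. Charges are IAO charges. The labelled atoms are C5, N3 and S9 of the nitrile sulfide chain and C2 and C4 of the vinyl unit; at them C5-C2 and S9-C4 form, C5-N3 goes from triple to double as drawn, and C2-C4 drops to a single bond. At the transition state the labelled atoms bear about as much charge, signs aside, as at the reactant end of the path. In every 100 steps computed alike whose labelled atoms bear about as much charge, signs aside, at the transition state, acetonitrile in the conductor-like model lowers the barrier in 46, raises it in 18 and leaves it about the same in 36: this step belongs to the 18 with the higher barrier; in SMD acetonitrile raises this step's barrier.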